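`C[Si](C)(C)O[C:3]1=[CH:2][CH2:5]S[CH2:4]1`

The structures as drawn set the question. The ring holds five atoms: a sulfur flanked by the saturated carbons C4 and C5, plus C2 and C3, which share the double bond. The trimethylsilyloxy group sits on C3. C4 carries H4 and stands next to C3, while C5 carries H5 and stands next to C2. The step is drawn as `C[Si](C)(C)O[C:3]1=[CH:2][CH2:5]S[CH2:4]1>>C[Si](C)(C)O[c:3]1[cH:2][cH:5]s[cH:4]1.[H][H]`. The step drawn here, read from left to right, is a loss of dihydrogen from a five-membered ring (a 1,4-elimination across the ring). H5-C5 and C4-H4 break, H5-H4 forms, and the ring on the right is a thiophene with the silyloxy group still on C3.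

The forecaster reasoned that the two leaving hydrogens would have to meet across the sulfur in a compact cyclic array of C4, H4, H5 and C5. It expected poor orbital overlap in that array. The forecaster mistakenly judged the hydrogen transfer to be nearly forbidden, though this elimination, in which the ring's double bond takes part, is thermally allowed by orbital symmetry. It thought the sulfur lone pairs and the silyloxy group could lend some help, but it expected neither to compensate. The forecaster concluded that this array would be costly to reach. For the overall balance, the forecaster reasoned that the bond changes alone would be costly. It expected the stabilization of the thiophene ring and the conjugation of the silyloxy oxygen to offset that cost. The forecaster concluded that the balance would remain uphill.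

The setting, unless another is named: electronic energy, ωB97M-V/def2-TZVP//B3LYP-D3(BJ)/def2-SVP, the gas phase, with a barrier measured from the reactant at its lowest located minimum. For this saddle point the calculation finds a barrier that comes to 64.9 kcal/mol in electronic energy above the reactant at its lowest located minimum at ωB97M-V/def2-TZVP//B3LYP-D3(BJ)/def2-SVP in the gas phase. The blind forecast of 72.0 kcal/mol for the barrier in electronic energy above the reactant at its lowest located minimum at ωB97M-V/def2-TZVP//B3LYP-D3(BJ)/def2-SVP in the gas phase lies 7.1 kcal/mol over the calculated value.

The same structures can be carried to other levels. Keeping the structures of the saddle point and of the minima on both sides as B3LYP-D3(BJ)/def2-SVP gave them, the barrier in electronic energy above the reactant at its lowest located minimum in the gas phase is 61.7 kcal/mol at B3LYP-D3(BJ)/def2-SVP, 65.6 kcal/mol at B3LYP-D3(BJ)/6-31G(d), 69.0 kcal/mol at M06-2X/6-31G(d), 68.0 kcal/mol at ωB97X-D/6-311+G(d,p) and 64.9 kcal/mol at ωB97M-V/def2-TZVP. In the first comparison the functional stays and the basis set differs: with B3LYP-D3(BJ)/def2-SVP as the reference, B3LYP-D3(BJ)/6-31G(d)//B3LYP-D3(BJ)/def2-SVP gives a barrier, counted from the reactant at its lowest located minimum, that is 3.9 kcal/mol higher, in electronic energy in the gas phase. A second comparison changes the functional as well: with B3LYP-D3(BJ)/def2-SVP as the reference, M06-2X/6-31G(d)//B3LYP-D3(BJ)/def2-SVP gives a barrier, counted from the reactant at its lowest located minimum, that is 7.3 kcal/mol higher, in electronic energy in the gas phase. The third changes both again: with B3LYP-D3(BJ)/def2-SVP as the reference, ωB97X-D/6-311+G(d,p)//B3LYP-D3(BJ)/def2-SVP gives a barrier, counted from the reactant at its lowest located minimum, that is 6.3 kcal/mol higher, in electronic energy in the gas phase.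

What remains is where the step leads. The geometry's own level returns a reaction energy that comes to 17.5 kcal/mol in electronic energy between the minima at the two ends of the path at B3LYP-D3(BJ)/def2-SVP in the gas phase. The reference setting gives a reaction energy that comes to 17.7 kcal/mol in electronic energy between the minima at the two ends of the path at ωB97M-V/def2-TZVP//B3LYP-D3(BJ)/def2-SVP in the gas phase. The separated products show a reaction energy that comes to 18.5 kcal/mol in electronic energy between the separate, relaxed molecules of the two sides at ωB97M-V/def2-TZVP//B3LYP-D3(BJ)/def2-SVP in the gas phase. The blind forecast of 6.0 kcal/mol for the reaction energy in electronic energy between the separate, relaxed molecules of the two sides at ωB97M-V/def2-TZVP//B3LYP-D3(BJ)/def2-SVP in the gas phase lies 12.5 kcal/mol under the calculated value.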